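`CC(C)(C)/[N:6]=[N+:5](/C)[O-:7].[CH2:9]=[CH2:3]`

Two bonds have to be made: N6-C9 forms and O7-C3 forms. Nothing breaks outright. Two double bonds are drawn in the partners, and each of them goes: N6-N5 drops to a single bond, and C9-C3 drops to a single bond.

I write the partners down. One is `CC(C)(C)/[N:6]=[N+:5](/C)[O-:7]`. N6 carries the tert-butyl group. N5 carries a methyl group and O7. N5 has the formal positive charge and O7 the formal negative one. The other partner is `[CH2:9]=[CH2:3]`, with two methylene ends, C9 and C3. The product is `CC(C)(C)[N:6]1[N:5](C)[O:7][CH2:3][CH2:9]1`. I trace its ring: N6, N5, O7, C3, C9, and back to N6. That makes five atoms. Both formal charges are gone in the drawing of the product. The unit N6, N5, O7 takes one alkene carbon at each of its ends, so the ring closes.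

Three things are open for me. How high is the climb? Where on the path does the transition state lie? Do N6-C9 and O7-C3 change together, or one after the other?

I fix my terms now. Barriers are counted from the complex of the two partners; unless something else is named they are given in electronic energy, in the gas phase, at B3LYP-D3(BJ)/def2-SVP. Also, the charges are IAO charges and the bond orders are of Wiberg's kind, in the IAO basis.

I start at the reactant end and look at two contacts, the one between N6 and C9 and the one between O7 and C3. 2% into the stretch of the path in which the bonds change, the electronic energy at B3LYP-D3(BJ)/def2-SVP in the gas phase stands at 12.8 kcal/mol above the complex of the two partners; N6-C9 is 2.61 Å long (bond order 0.06), O7-C3 is 2.54 Å long (0.06).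

Next I look at the same two contacts further along, and at the energy there. 49% into that stretch the energy stands at 27.6 kcal/mol; N6-C9 is 2.12 Å long (bond order 0.39), O7-C3 is 2.06 Å long (0.37).

Now I go to the top of the climb. Where does it stand? The transition state lies at 53% of the stretch of the path in which the bonds change, and judged by how far the bond changes have come, the transition state is central. The climb comes out as a barrier of 28.0 kcal/mol in electronic energy above the complex of the two partners at B3LYP-D3(BJ)/def2-SVP in the gas phase. Beside it stands a barrier of 31.2 kcal/mol in electronic energy above the complex of the two partners at ωB97M-V/def2-TZVP//B3LYP-D3(BJ)/def2-SVP in the gas phase. I also want the shape of the whole profile. The path has a single stage.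

I move on to the product end, where the ring of five is closing. I check both contacts once more. 99% into the stretch of the path in which the bonds change, the electronic energy at B3LYP-D3(BJ)/def2-SVP in the gas phase stands at 4.6 kcal/mol below the complex of the two partners; N6-C9 is 1.58 Å long (bond order 0.94), O7-C3 is 1.53 Å long (0.91).

One question is left, the order of the two new bonds. Does one of them reach the midpoint of its change sooner? I take each bond in turn. N6-C9 reaches half of its change at 56% of the stretch of the path in which the bonds change, and O7-C3 reaches half of its change at 58% of that stretch. Then I look at the pair at the saddle point. At the transition state, N6-C9 and O7-C3 are about equally far along. Finally I follow the pair over the whole stretch. Along the path N6-C9 and O7-C3 change together.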